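`C1CCC([C:1]2=[CH:5][C:8](=[O:9])[C:6](=[O:2])[O:3]2)C1>>C1CCC([C:1]([CH:5]=[C:8]=[O:9])=[O:3])C1.[C-:6]#[O+:2]`

`FC(F)[C:1]1=[CH:5][C:8](=[O:9])[C:6](=[O:2])[O:3]1>>FC(F)[C:1]([CH:5]=[C:8]=[O:9])=[O:3].[C-:6]#[O+:2]`

Each of the two reactions drawn here, read from left to right, is a loss of carbon monoxide from a furan-2,3-dione to an alpha-oxoketene.

What stays the same in the cyclopentyl member and the difluoromethyl member is the ring and everything that happens to it. Each starting material is a five-membered ring of four carbons and one oxygen, with two carbonyl groups side by side. Going round it, O3 is bonded to C1, C1 has a double bond to C5, and C5 is bonded to C8, which carries the carbonyl oxygen O9. C8 is bonded to C6, which carries the carbonyl oxygen O2, and C6 closes the ring back to O3. Two bonds break, O3-C6 and C6-C8, and none forms. That takes C6 out of the ring with O2 attached, as carbon monoxide, and C6-O2 rises to a triple bond. O3 stays on C1, and O3-C1 rises to a double bond, a new ketone. C5-C1 drops to a single bond, and C8-C5 rises to a double bond, which gives the ketene end, C5, C8 and O9. The one group that is changed stands on C1: a cyclopentyl ring in the cyclopentyl member, a difluoromethyl group in the difluoromethyl member. C1 keeps all its neighbours and sits next to O3, one end of the breaking bond O3-C6. The other product is an open-chain alpha-oxoketene, with the group still on its ketone carbon C1.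

The zero of both barriers is the reactant at its lowest located minimum; each structure is the one optimised at B3LYP-D3(BJ)/def2-SVP, whatever the level of its energy; gaps of 1.0 kcal/mol or less are left uncalled; the numbers compared are electronic energies in the gas phase.

The cyclopentyl member's barrier stands at 28.0 kcal/mol and the difluoromethyl member's at 23.9 kcal/mol at B3LYP-D3(BJ)/def2-SVP; the difluoromethyl member's is the lower by 4.1 kcal/mol.

At ωB97M-V/def2-TZVP, the cyclopentyl member has a barrier of 28.3 kcal/mol and the difluoromethyl member one of 24.6 kcal/mol: the difluoromethyl member has the lower one, by 3.7 kcal/mol.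

From B3LYP-D3(BJ)/def2-SVP to ωB97M-V/def2-TZVP the cyclopentyl member's barrier moves by +0.3 kcal/mol and the difluoromethyl member's by +0.7 kcal/mol; the gap between the two, counted as the difluoromethyl member's barrier less the cyclopentyl member's, changes from -4.1 kcal/mol to -3.7 kcal/mol, by 0.4 kcal/mol.

For the 345 pairs counted in this class, which 238 reactions make up, a barrier's move has a median size of 0.7 kcal/mol, a gap's move one of 0.5 kcal/mol, and eight of ten gaps move by no more than 1.9 kcal/mol; where the gap is called at B3LYP-D3(BJ)/def2-SVP, in 196 pairs, the order holds at ωB97M-V/def2-TZVP in 171, turns in 2 and is too close to call in 23; this pair is among those counted.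

With a further pair of the class in view, the estimate of the gap at ωB97M-V/def2-TZVP is the gap at B3LYP-D3(BJ)/def2-SVP, to within 1.9 kcal/mol in eight cases of ten; a single barrier moves further, though by less than twice as much: 0.7 kcal/mol in the median against 0.5 kcal/mol; these numbers are on the change of level alone, not on how true either level is.

This pair's own move of the gap, 0.4 kcal/mol, lies within the 1.9 kcal/mol of eight in ten; the pair's order holds: the difluoromethyl member has the lower barrier at B3LYP-D3(BJ)/def2-SVP and at ωB97M-V/def2-TZVP.

How often such an estimate holds was counted on some computed cases of the class; for further cases it may hold less often.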